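The reactant `CN(C)C(=O)c1cc[c:8]([O:3][C:2](C)=[S:4])cc1` carries the oxygen O3 on the ring carbon C8, and O3 is also bonded to C2, which bears a methyl group and a double bond to the sulfur S4. Across the benzene ring from C8 stands the dimethylamide group. In the product `CN(C)C(=O)c1cc[c:8]([S:4][C:2](C)=[O:3])cc1`, C8 carries S4, and C2 bears the methyl group and a double bond to O3. Setting the two drawings against each other, the C8-S4 bond forms and the C8-O3 bond breaks. The O3-C2 bond rises to a double bond, and the C2-S4 bond drops to a single bond. As drawn, from left to right, this step is a 1,3 shift of an aryl group from oxygen to sulfur in O-aryl thiono compounds.

How high is the saddle point between these two structures? From which minimum is its height counted, and what becomes of the number when the level of theory or the medium is varied? Throughout this discussion, the level is ωB97M-V/def2-TZVP//B3LYP-D3(BJ)/def2-SVP in the gas phase, the energies are given in electronic energy and a barrier is counted from the reactant at its lowest located minimum, unless something else is named. On that count, the calculation finds a 42.7 kcal/mol barrier at ωB97M-V/def2-TZVP//B3LYP-D3(BJ)/def2-SVP in the gas phase, in electronic energy, above the reactant at its lowest located minimum.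

The step involves one molecule, so the count starts from that molecule. The path has its own minimum at the reactant end, and that second starting point carries a 42.7 kcal/mol barrier at ωB97M-V/def2-TZVP//B3LYP-D3(BJ)/def2-SVP in the gas phase, in electronic energy, above the minimum at the reactant end of the path.

What does the same saddle point give at other levels of theory? For the comparison, one set of structures, the saddle point and the minima on both sides as optimised at B3LYP-D3(BJ)/def2-SVP, gives a barrier in electronic energy above the reactant at its lowest located minimum in the gas phase of 40.8 kcal/mol at B3LYP-D3(BJ)/def2-SVP, 38.8 kcal/mol at B3LYP-D3(BJ)/def2-TZVP, 41.5 kcal/mol at PBE0-D3(BJ)/def2-SVP, 39.5 kcal/mol at PBE0-D3(BJ)/def2-TZVP and 42.7 kcal/mol at ωB97M-V/def2-TZVP. How far does each level stand from the level of the geometry? The first comparison changes the basis set: with B3LYP-D3(BJ)/def2-SVP as the reference, B3LYP-D3(BJ)/def2-TZVP//B3LYP-D3(BJ)/def2-SVP gives a barrier, counted from the reactant at its lowest located minimum, that is 2.0 kcal/mol lower, in electronic energy in the gas phase. The second changes the functional and keeps the basis set: with B3LYP-D3(BJ)/def2-SVP as the reference, PBE0-D3(BJ)/def2-SVP//B3LYP-D3(BJ)/def2-SVP moves the barrier, counted from the reactant at its lowest located minimum, by no more than 0.7 kcal/mol, in electronic energy in the gas phase: the two values count as about the same. The third changes both: with B3LYP-D3(BJ)/def2-SVP as the reference, PBE0-D3(BJ)/def2-TZVP//B3LYP-D3(BJ)/def2-SVP gives a barrier, counted from the reactant at its lowest located minimum, that is 1.3 kcal/mol lower, in electronic energy in the gas phase.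

What remains is the medium, where two continuum treatments of each of two solvents come in turn. For the polar entry of the pair, the barrier, counted from the reactant at its lowest located minimum, moves by 0.1 kcal/mol on the way from the gas phase into a conductor-like polarizable continuum model of acetonitrile, at B3LYP-D3(BJ)/def2-SVP, in electronic energy: the two values count as about the same, and the barrier, counted from the reactant at its lowest located minimum, moves by 0.1 kcal/mol on the way from the gas phase into the SMD (solvation model based on density) continuum model of acetonitrile, at B3LYP-D3(BJ)/def2-SVP, in electronic energy: the two values count as about the same. For the other solvent, the barrier, counted from the reactant at its lowest located minimum, moves by 0.0 kcal/mol on the way from the gas phase into a conductor-like polarizable continuum model of toluene, at B3LYP-D3(BJ)/def2-SVP, in electronic energy: the two values count as about the same, and the barrier, counted from the reactant at its lowest located minimum, moves by 0.0 kcal/mol on the way from the gas phase into the SMD (solvation model based on density) continuum model of toluene, at B3LYP-D3(BJ)/def2-SVP, in electronic energy: the two values count as about the same.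

Where does the step lead? The step shows a -11.4 kcal/mol reaction energy at B3LYP-D3(BJ)/def2-SVP in the gas phase, in electronic energy, between the minima at the two ends of the path. The same step shows a -12.3 kcal/mol reaction energy at ωB97M-V/def2-TZVP//B3LYP-D3(BJ)/def2-SVP in the gas phase, in electronic energy, between the minima at the two ends of the path.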